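`CC(=O)OCC[C@@:3]1([O:1]C)[N:2]=[N:4]1`

The bonds at stake are C3-N2, C3-N4 and N2-N4, between the labelled atoms of the reaction as drawn: `CC(=O)OCC[C@@:3]1([O:1]C)[N:2]=[N:4]1>>CC(=O)OCC[C:3][O:1]C.[N:2]#[N:4]`. The step drawn here, read from left to right, is a loss of dinitrogen from a diazirine to a carbene.

The reactant, `C[O:1][C:3]1(CCOC(C)=O)[N:2]=[N:4]1`, is built around a three-membered ring of C3, N2 and N4. The two nitrogen atoms are joined to each other by a double bond, and each is joined to C3 by a single bond. C3 is the one carbon atom of the ring and carries no hydrogen. Its two remaining substituents are a methoxy group, attached through O1, and a chain of two methylene groups that ends at the oxygen atom of an acetate ester. N2 and N4 carry nothing beyond the ring bonds. No atom of the chain or of the ester group bears a label, and the connections within that part of the molecule are drawn alike on both sides of the arrow.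

Two bonds break in this step, C3-N2 and C3-N4, and no bond between two separate atoms forms. With both of them gone, the three-membered ring is lost and one molecule becomes two. N2 and N4 depart as dinitrogen, `[N:2]#[N:4]`, in which N2-N4 is a triple bond. The other product, `C[O:1][C:3]CCOC(C)=O`, is the carbene: C3 now bears just two substituents, the methoxy group through O1 and the chain through its methylene carbon.

Barriers from the reactant at its lowest located minimum, in electronic energy, in the gas phase, on geometries optimised at B3LYP-D3(BJ)/def2-SVP. Between B3LYP-D3(BJ)/def2-SVP and B3LYP-D3(BJ)/def2-TZVP this step's barrier moves by -4.4 kcal/mol: from 28.4 kcal/mol to 24.0 kcal/mol. The 53 steps of its class computed alike show -4.3 kcal/mol in the median for that change, eight of ten between -5.3 kcal/mol and -3.4 kcal/mol: this step lies inside that span. For a next step of this class computed alike: add the class's median to the barrier at B3LYP-D3(BJ)/def2-SVP and allow for 1.0 kcal/mol: in eight of ten or more of these steps the sum lay that near the barrier at B3LYP-D3(BJ)/def2-TZVP. On this step itself 28.4 kcal/mol with the median added gives 24.1 kcal/mol, 0.1 kcal/mol from the 24.0 kcal/mol at B3LYP-D3(BJ)/def2-TZVP: within that allowance; taken as it is, the barrier at B3LYP-D3(BJ)/def2-SVP misses that at B3LYP-D3(BJ)/def2-TZVP by 4.4 kcal/mol; this step is one of the 53 steps counted.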